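`C[c:2]1[n:7][n:4](-c2cccc(Br)c2)[c:9](=O)[o:1]1`

A methyl group sits on C2, a phenyl ring carrying a bromine at its meta position sits on N4, and a carbonyl oxygen outside the ring sits on C9: `C[c:2]1[n:7][n:4](-c2cccc(Br)c2)[c:9](=O)[o:1]1>>C[C:2]#[N+:7][N-:4]c1cccc(Br)c1.O=[C:9]=[O:1]`. The step drawn here, read from left to right, is a loss of carbon dioxide from a 1,3,4-oxadiazol-2(3H)-one to a nitrile imine.

The reactant is built around a five-membered ring of O1, C2, N7, N4 and C9. Going round it, O1 links C2 and C9. C2 carries the methyl group and is drawn with a double bond to N7. N7 bears no substituent and connects to N4. N4 carries the aryl group and connects on to C9, the carbonyl carbon. The ring therefore holds two neighbouring nitrogens, one oxygen and two carbons. The bromine and the methyl group stand outside the ring, and neither has a bond that changes in this step.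

Two bonds of the ring break: C2-O1 and N4-C9. The ring is cut in two places, which gives one fragment with C2, N7 and N4 and another with C9, O1 and the carbonyl oxygen. No bond forms between atoms that were unconnected in the reactant. C9-O1 rises to a double bond, and C9 now bears two doubly bonded oxygens in carbon dioxide. In the other product, C2-N7 is a triple bond, C2 still bears its methyl group, N7 has a formal positive charge, and N4 has a formal negative charge and still bears the aryl group. N7-N4 is drawn as a single bond on both sides.

The geometries come from B3LYP-D3(BJ)/def2-SVP; the barriers, electronic energies in the gas phase, count from the reactant at its lowest located minimum. This step's barrier reads 53.7 kcal/mol at B3LYP-D3(BJ)/def2-SVP and 59.3 kcal/mol at ωB97M-V/def2-TZVP, a move by +5.6 kcal/mol. That move has a median of +5.6 kcal/mol in its class (54 steps computed alike) and runs from +5.1 kcal/mol to +6.7 kcal/mol in eight of ten: this step lies inside that span. Add the class's median to a barrier at B3LYP-D3(BJ)/def2-SVP: in eight of ten or more of these steps the sum lay within 1.1 kcal/mol of the barrier at ωB97M-V/def2-TZVP; on a next step of the class allow for as much. On this step itself 53.7 kcal/mol with the median added gives 59.3 kcal/mol, 0.0 kcal/mol from the 59.3 kcal/mol at ωB97M-V/def2-TZVP: within that allowance; without the median added the miss is 5.6 kcal/mol; this step is itself among the 54 steps counted.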